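In `CO[C:1]1=[C:5](C=O)[CH2:3][O:7][C:9](=O)[CH2:4]1>>CO[C:1]([C:5](C=O)=[CH2:3])=[CH2:4].O=[C:9]=[O:7]`, a methoxy group sits on C1 and a formyl group on C5, and a double bond joins these two ring carbons. C3 is a methylene carbon bonded to O7, and C4 is a methylene carbon bonded to the carbonyl carbon C9. The ring of `COC1=C(C=O)COC(=O)C1` has six atoms.

Which bonds must change? C4-C9 breaks and C3-O7 breaks, so C9 and O7 leave in `O=C=O`. C1-C5 drops to a single bond. C4-C1 rises to a double bond, and so do C5-C3 and C9-O7. The step drawn here, read from left to right, is a retro-hetero-Diels-Alder loss of carbon dioxide from a 3,6-dihydro-2-pyranone to a diene.

What should the structures lead one to anticipate? The forecaster thought of the methoxy group as a donor and of the formyl group as an acceptor. It reasoned that this pair should polarize the old double bond and should lower the barrier against the unsubstituted lactone. The forecaster reasoned that the reactant would give up a ring and an ester group but would gain carbon dioxide and a conjugated diene. It concluded that the step should run downhill in electronic energy.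

How high is the climb? Energies are given in electronic energy at ωB97M-V/def2-TZVP//B3LYP-D3(BJ)/def2-SVP in the gas phase, unless something else is named, and a barrier is counted from the reactant at its lowest located minimum. The calculation places the saddle point at a 37.3 kcal/mol barrier in electronic energy above the reactant at its lowest located minimum at ωB97M-V/def2-TZVP//B3LYP-D3(BJ)/def2-SVP in the gas phase. The blind forecast of 36.0 kcal/mol for the barrier in electronic energy above the reactant at its lowest located minimum at ωB97M-V/def2-TZVP//B3LYP-D3(BJ)/def2-SVP in the gas phase came out 1.3 kcal/mol too low, which counts as a hit.

From where is this counted? The path has a minimum of its own on the reactant side, and that starting point gives a 37.3 kcal/mol barrier in electronic energy above the minimum at the reactant end of the path at ωB97M-V/def2-TZVP//B3LYP-D3(BJ)/def2-SVP in the gas phase.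

What do other levels give on the same geometries? With the saddle point and the minima on both sides kept as optimised at B3LYP-D3(BJ)/def2-SVP, the barrier in electronic energy above the reactant at its lowest located minimum in the gas phase comes to 33.8 kcal/mol at B3LYP-D3(BJ)/def2-SVP, 33.7 kcal/mol at B3LYP/6-31G(d), 41.0 kcal/mol at M06-2X/6-31G(d), 37.1 kcal/mol at ωB97X-D/def2-TZVP and 37.3 kcal/mol at ωB97M-V/def2-TZVP. Now take the shifts one at a time. To begin, in electronic energy in the gas phase, the change from B3LYP-D3(BJ)/def2-SVP to B3LYP/6-31G(d)//B3LYP-D3(BJ)/def2-SVP moves the barrier, counted from the reactant at its lowest located minimum, by 0.1 kcal/mol, which counts as about the same. Next, in electronic energy in the gas phase, the change from B3LYP-D3(BJ)/def2-SVP to M06-2X/6-31G(d)//B3LYP-D3(BJ)/def2-SVP raises the barrier, counted from the reactant at its lowest located minimum, by 7.2 kcal/mol. The third comparison is this: in electronic energy in the gas phase, the change from B3LYP-D3(BJ)/def2-SVP to ωB97X-D/def2-TZVP//B3LYP-D3(BJ)/def2-SVP raises the barrier, counted from the reactant at its lowest located minimum, by 3.3 kcal/mol.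

What does a surrounding continuum do? Four continuum media come last. Going from the gas phase to a conductor-like polarizable continuum model of acetonitrile at B3LYP-D3(BJ)/def2-SVP, in electronic energy, lowers the barrier, counted from the reactant at its lowest located minimum, by 1.9 kcal/mol. Its partner model gives a second answer: going from the gas phase to the SMD (solvation model based on density) continuum model of acetonitrile at B3LYP-D3(BJ)/def2-SVP, in electronic energy, moves the barrier, counted from the reactant at its lowest located minimum, by 1.0 kcal/mol, which counts as about the same. Going from the gas phase to a conductor-like polarizable continuum model of toluene at B3LYP-D3(BJ)/def2-SVP, in electronic energy, moves the barrier, counted from the reactant at its lowest located minimum, by 1.0 kcal/mol, which counts as about the same. The remaining model closes the series: going from the gas phase to the SMD (solvation model based on density) continuum model of toluene at B3LYP-D3(BJ)/def2-SVP, in electronic energy, moves the barrier, counted from the reactant at its lowest located minimum, by 0.2 kcal/mol, which counts as about the same.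

Where does the step lead? The path ends with a reaction energy in electronic energy between the minima at the two ends of the path at ωB97M-V/def2-TZVP//B3LYP-D3(BJ)/def2-SVP in the gas phase that comes to 0.3 kcal/mol. The geometry's own level gives a reaction energy in electronic energy between the minima at the two ends of the path at B3LYP-D3(BJ)/def2-SVP in the gas phase that comes to 1.7 kcal/mol. The free products stand at a reaction energy in electronic energy between the separate, relaxed molecules of the two sides at ωB97M-V/def2-TZVP//B3LYP-D3(BJ)/def2-SVP in the gas phase that comes to 1.7 kcal/mol. The blind forecast of -10.0 kcal/mol for the reaction energy in electronic energy between the separate, relaxed molecules of the two sides at ωB97M-V/def2-TZVP//B3LYP-D3(BJ)/def2-SVP in the gas phase came out 11.7 kcal/mol too low.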